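Look at the step as drawn: `C[C:9](=[O:8])[C@H:5](C1CC1)[Si:6](C)(C)C>>C/[C:9]([O:8][Si:6](C)(C)C)=[CH:5]\C1CC1`. What sits on the reacting atoms? On the left, C5 carries four different groups: a hydrogen, a cyclopropyl group, the trimethylsilyl group through Si6, and the carbonyl carbon C9, which makes C5 a stereocentre as drawn. Next door, C9 bears a methyl group and the carbonyl oxygen O8, and O8 is bonded to C9 alone. The reactant is therefore a ketone with a silyl group on the carbon beside the carbonyl. As drawn, from left to right, this step is a 1,3-shift of a silyl group from carbon to oxygen.

Which atoms do you need to watch? Four of them, linked in a chain: Si6, C5, C9, O8. Silicon stands at one end of that chain and oxygen at the other, with C5 and C9 between them. What changes along it? The Si6-O8 bond forms. The Si6-C5 bond breaks. The C5-C9 bond rises to a double bond. The C9-O8 bond drops to a single bond. Count the atoms on the two sides and you find the same set: one molecule goes in, one comes out, and neither structure carries a formal charge.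

What is new in the product? It is a silyl enol ether: O8 now bears the trimethylsilyl group, and the double bond joins C5 and C9. C5, the stereocentre on the left, is now an alkene carbon bearing its hydrogen and its cyclopropyl group. The three methyl groups on Si6, the three-membered ring and the methyl group on C9 stand unchanged on both sides.

Gas phase, electronic energies, barriers from the reactant at its lowest located minimum; the geometries come from B3LYP-D3(BJ)/def2-SVP. Between B3LYP-D3(BJ)/def2-SVP and ωB97M-V/def2-TZVP this step's barrier moves by -3.1 kcal/mol: from 31.8 kcal/mol to 28.7 kcal/mol. Among the 118 steps of its class computed alike the median move is -3.5 kcal/mol; between -4.1 kcal/mol and -2.7 kcal/mol lie eight of ten: this step lies inside that span. Add the class's median to a barrier at B3LYP-D3(BJ)/def2-SVP: in eight of ten or more of these steps the sum lay within 0.8 kcal/mol of the barrier at ωB97M-V/def2-TZVP; on a next step of the class allow for as much. For this step too the sum came within the allowance: 28.3 kcal/mol, 0.4 kcal/mol from its barrier at ωB97M-V/def2-TZVP; taken as it is, the barrier at B3LYP-D3(BJ)/def2-SVP misses that at ωB97M-V/def2-TZVP by 3.1 kcal/mol; this step is itself among the 118 steps counted.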